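A forecaster working blind could see the reacting structures and the bonds that change, and it could see no number of the calculation: no energy, no length, no bond order. The step as drawn is `FC(F)(F)[C:5](=[CH2:4])/[CH:8]=[CH:6]/CCC/[CH:3]=[CH:1]/C(F)(F)F>>FC(F)(F)[C:5]1=[CH:8][C@H:6]2CCC[C@@H:3]2[C@@H:1](C(F)(F)F)[CH2:4]1`. The step drawn here, read from left to right, is an intramolecular Diels-Alder reaction.

The open chain begins at C4, a methylene end doubly bonded to C5. C5 bears a trifluoromethyl group and is singly bonded to C8, and C8 is doubly bonded to C6. Three methylene carbons link C6 to C3, and C3 is doubly bonded to C1, which bears the second trifluoromethyl group. Two bonds form, C4-C1 and C6-C3. C5-C8 rises to a double bond, while C4-C5, C8-C6 and C1-C3 each drop to a single bond. In the product a six-membered ring and a five-membered ring share one bond. The ring fusion at the saddle point is trans: on the reacting bond where the two rings meet, the two atoms that lie in neither ring stand on opposite sides.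

The forecaster reasoned that the two trifluoromethyl groups left both reacting parts electron poor. It expected a weak polar match between them, and it expected a modest electronic driving force. The forecaster assumed that the step would rely mainly on the advantage of being intramolecular. It also expected the trans arrangement of the tether to push the barrier up slightly. The forecaster inferred its barrier from these points alone.

The forecaster reasoned that the short tether would hold C6 and C3 in place. It expected C6-C3 to be the more advanced of the two forming bonds. The forecaster thought that the trifluoromethyl group on C1 would hinder the approach of C4, and it expected a weaker polar attraction there as well. It expected C4-C1 to lag and to be noticeably longer at the transition state. The forecaster concluded that two such lengths would place the transition state in the central region of the path.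

The energetics come next. In the calculation, the level is ωB97M-V/def2-TZVP//B3LYP-D3(BJ)/def2-SVP in the gas phase and the energies are given in electronic energy, unless something else is named; a barrier is counted from the minimum at the reactant end of the path. The climb from the open chain comes out as a barrier of 23.0 kcal/mol in electronic energy above the minimum at the reactant end of the path at ωB97M-V/def2-TZVP//B3LYP-D3(BJ)/def2-SVP in the gas phase. The blind forecast of 28.0 kcal/mol for the barrier in electronic energy above the minimum at the reactant end of the path at ωB97M-V/def2-TZVP//B3LYP-D3(BJ)/def2-SVP in the gas phase lies 5.0 kcal/mol over the calculated value. Past the saddle point comes a reaction energy of -42.4 kcal/mol in electronic energy between the minima at the two ends of the path at ωB97M-V/def2-TZVP//B3LYP-D3(BJ)/def2-SVP in the gas phase. The path has a single stage.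

The geometry of the saddle point is the next question. The optimised structure has C4-C1 at 2.28 Å at the transition state. The forecast of 2.38 Å for C4-C1 is 0.10 Å longer than the calculated value and counts as a hit. The second new bond stands with C6-C3 at 2.23 Å. The forecast of 2.18 Å for C6-C3 is 0.05 Å shorter than the calculated value and counts as a hit. C4-C1 at the transition state, 2.28 Å, is longer than C6-C3, 2.23 Å. The path ends with C4-C1 at 1.54 Å at the product end of the path and C6-C3 at 1.53 Å.

How far has each bond come at the saddle point? Charges are IAO charges and bond orders are Wiberg bond orders in the IAO basis, at B3LYP-D3(BJ)/def2-SVP. The new bonds show a C4-C1 bond order of 0.34 at the transition state and a C6-C3 bond order of 0.33. The chain of four carbons from C4 to C6 has a C4-C5 bond order of 1.50, a C5-C8 bond order of 1.32 and a C8-C6 bond order of 1.50. For the double bond at the other end of the tether there is a C1-C3 bond order of 1.49. Along the path C4-C1 and C6-C3 change together, and C4-C1 and C6-C3 are about equally far along at the transition state. In terms of progress, C4-C1 has covered 35% of the way to its product bond order at the transition state, and C6-C3 has covered 33% of the way to its product bond order. The two forming bonds have made 34% of their change in bond order on average. On the place of the saddle point along the path: the blind forecast that the transition state would be central does not hold: the transition state is early.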